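A: Look at the two reactants as drawn, `CC[CH2:5][O:9][C:2](N)=O` and `N[C:2](=O)[O:9][CH2:5]O`. Each is a carbamate ester in which O9 joins the carbonyl carbon C2 to the carbon C5. C2 also bears an amino group and a doubly bonded oxygen. C5 bears the hydrogen H5.

B: And the single change?

A: The group on C5 is ethyl in one member and hydroxy in the other. C5 is itself a reacting atom. The step for the ethyl member is `CC[CH2:5][O:9][C:2](N)=O>>CC[CH:5]=[O:9].N[CH:2]=O`, and for the hydroxy member `N[C:2](=O)[O:9][CH2:5]O>>O[CH:5]=[O:9].N[CH:2]=O`.

B: Name the bonds.

A: C2-H5 forms, C5-H5 breaks, C2-O9 breaks. C5-O9 rises to a double bond. The four reacting atoms form a ring of four at the saddle point. One product is `NC=O` in both cases. The other is `CCC=O` or `O=CO`.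

B: What would one say from the structures alone?

A: The forecaster pictured H5 moving with hydridic character, and it reasoned that C5 would take on partial positive charge. The forecaster argued that a lone pair on the hydroxy oxygen should support such a centre more strongly than an alkyl group could. The forecaster thought the acid product would also help. It reasoned that the inductive pull of the hydroxy group might work the other way, but it judged that counter-effect to be the weaker one. The hydroxy member was expected to have the lower barrier, and the gap was expected to be moderate.

B: Then we need energies. What do they refer to?

A: A word on conventions: what follows is electronic energy at B3LYP-D3/TZVP in the gas phase wherever nothing else is named, with each barrier counted from the reactant as the data set optimised it on its own. The energies are the RGD1 data set's own, at B3LYP-D3/TZVP; the set assigned each saddle point to its reaction with a trained classifier and reports no path followed from any of them at a DFT level; bond orders and charges are ours, at B3LYP-D3(BJ)/def2-SVP on the data set's geometries.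

B: Which barrier stands where?

A: On the ranking of the pair: the blind forecast that the hydroxy member would have the lower barrier holds: the barrier in electronic energy at B3LYP-D3/TZVP in the gas phase (above the reactant as the data set optimised it on its own) for the hydroxy member, 77.2 kcal/mol, is lower than that for the ethyl member, 85.4 kcal/mol.

B: And the distance between them?

A: The calculation gives a clear separation: the barrier in electronic energy at B3LYP-D3/TZVP in the gas phase (above the reactant as the data set optimised it on its own) of the ethyl member lies 8.2 kcal/mol above that of the hydroxy member. On the size of that gap: the blind forecast of 3.0 kcal/mol for the gap by which the hydroxy member would lie below the other, both barriers taken in electronic energy at B3LYP-D3/TZVP in the gas phase (above the reactant as the data set optimised it on its own), came out 5.2 kcal/mol too small.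

B: The varied group sits on C5. What do the saddle points show for the bonds?

A: One definition beforehand: bond orders are Wiberg bond orders in the IAO basis, at B3LYP-D3(BJ)/def2-SVP on the data set's geometries. Set side by side, the two members are about the same in the mean share of their change in bond order that the three forming and breaking bonds have made, the share of its change in bond order that C2-H5 has made, the share of its change in bond order that C5-H5 has made, the share of its change in bond order that C2-O9 has made and the synchronicity, all at the transition state.

B: Within each member, how do the two bonds at C2 compare?

A: According to the calculation, at the transition state of the ethyl member, C2-H5 is less advanced than C2-O9. Likewise, C2-O9 is further along than C2-H5 at the transition state of the hydroxy member.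

B: Where does the saddle point stand between the two sides?

A: The calculation finds that the transition state is central in both members.

B: And the product side?

A: For the two reaction energies the calculation finds that the reaction energy in electronic energy at B3LYP-D3/TZVP in the gas phase (between the molecules of the two sides, each as the data set optimised it on its own) for the hydroxy member, 12.1 kcal/mol, is lower than that for the ethyl member, 20.8 kcal/mol.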